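Which bonds have to be made and broken in this step: `CC[C:2](C)=[N+:6]=[N-:3].COC[C:9]#[CH:5]>>CC[C@@:2]1(C)[N:6]=[N:3][CH:5]=[C:9]1COC`?

The step drawn here, read from left to right, is a 1,3-dipolar cycloaddition of a diazo compound to an alkyne.

C2-C9 forms and N3-C5 forms, two new bonds between the two molecules. C2-N6 drops to a single bond, and C9-C5 drops to a double bond. No pair of atoms bonded on the left comes apart on the right. Now take each molecule in turn. In the diazo compound, C2 carries a methyl group and an ethyl group and is double-bonded to N6, which bears a formal positive charge. N6 is in turn double-bonded to the terminal atom N3, which bears a formal negative charge. In the alkyne, C5 is the terminal carbon and carries a hydrogen, while C9 carries a methoxymethyl group. In the product, C2, N6, N3, C5 and C9 make a ring of five atoms. Both formal charges are gone, and C2 is drawn with a defined configuration.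

The zero of every barrier is the separated molecules; the level is B3LYP-D3(BJ)/def2-SVP throughout, and the kind of energy is electronic; the structures are the gas-phase ones throughout, and a solvent model is laid on them in single-point calculations.

For this step a barrier of 8.9 kcal/mol in a conductor-like polarizable continuum model of acetonitrile stands beside one of 8.7 kcal/mol in the SMD (solvation model based on density) continuum model of acetonitrile, a shift of -0.2 kcal/mol with the change of model.

With 520 steps of this class counted, eight of ten shifts lie from -1.3 kcal/mol to -0.2 kcal/mol, around a median of -0.8 kcal/mol; this step belongs to those counted and lies at the upper edge of that span.

For a further step that belongs to this class, to get the barrier in the SMD model of acetonitrile, take 0.8 kcal/mol off the one in the conductor-like model of acetonitrile; the margin on that is 0.6 kcal/mol (so far does the span reach from its median); the margin takes up the spread of the shift: how near a continuum model comes to a real solvent is another matter; more than half of the median shift is margin here (0.6 kcal/mol of 0.8 kcal/mol): the direction carries to a further step, the size much less so.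

Taking this step as the case, 8.9 kcal/mol less 0.8 kcal/mol is 8.1 kcal/mol; in the SMD model of acetonitrile the calculation finds 8.7 kcal/mol; the two lie 0.6 kcal/mol apart, inside the margin; with nothing taken off the gap would be 0.2 kcal/mol: on this step the rule does worse than leaving the barrier as it is.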